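Question: for the rearrangement `Clc1cccc([C@@H:7]([C:4]#[CH:9])[O:1][CH:2]=[CH2:8])c1>>Clc1cccc([CH:7]=[C:4]=[CH:9][CH2:8][CH:2]=[O:1])c1`, which bonds change, and how high is the barrier at each level applied to the optimised geometries?

Answer. One bond has to be made and one has to be broken. C8-C9 forms, joining the terminal carbon of the vinyl group to the terminal carbon of the alkyne. O1-C7 breaks, which frees the oxygen from the carbon that bears the chlorophenyl ring. The other four bonds of the chain change their order in the drawn structures. C2-O1 rises to a double bond and gives the aldehyde of the product. C7-C4 rises to a double bond. C8-C2 drops to a single bond. C4-C9 goes from the triple bond of the alkyne to a double bond, so that C7, C4 and C9 make up the allene of `[O:1]=[CH:2][CH2:8][CH:9]=[C:4]=[CH:7]c1cccc(Cl)c1`. Reading the reactant `[CH:9]#[C:4][C@@H:7]([O:1][CH:2]=[CH2:8])c1cccc(Cl)c1` along the chain C8, C2, O1, C7, C4, C9 names every atom involved, and at the saddle point the reacting atoms form a ring of six atoms. The chlorophenyl ring keeps all its bonds.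

What remains open is energetic. How high is the saddle point above the reactant, and what does the step release? How does each number depend on the level named with it?

The convention comes before the numbers: the level is B3LYP-D3(BJ)/def2-SVP in the gas phase and the energies are given in electronic energy, unless something else is named; a barrier is counted from the reactant at its lowest located minimum. At the geometry's own level the step has a 23.8 kcal/mol barrier in electronic energy above the reactant at its lowest located minimum at B3LYP-D3(BJ)/def2-SVP in the gas phase. For the balance between the two sides the calculation finds a reaction energy of -30.2 kcal/mol in electronic energy between the separate, relaxed molecules of the two sides at B3LYP-D3(BJ)/def2-SVP in the gas phase.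

The other two levels are single points on the same set of optimised geometries. For the saddle point the next result is a 31.1 kcal/mol barrier in electronic energy above the reactant at its lowest located minimum at M06-2X/def2-TZVP//B3LYP-D3(BJ)/def2-SVP in the gas phase. As for the difference, set against B3LYP-D3(BJ)/def2-SVP, M06-2X/def2-TZVP//B3LYP-D3(BJ)/def2-SVP raises the barrier, counted from the reactant at its lowest located minimum, by 7.3 kcal/mol, both in electronic energy in the gas phase. The balance of the step is then a reaction energy of -23.9 kcal/mol in electronic energy between the separate, relaxed molecules of the two sides at M06-2X/def2-TZVP//B3LYP-D3(BJ)/def2-SVP in the gas phase.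

The remaining level yields a 30.0 kcal/mol barrier in electronic energy above the reactant at its lowest located minimum at ωB97X-D/def2-TZVP//B3LYP-D3(BJ)/def2-SVP in the gas phase. Here, set against B3LYP-D3(BJ)/def2-SVP, ωB97X-D/def2-TZVP//B3LYP-D3(BJ)/def2-SVP raises the barrier, counted from the reactant at its lowest located minimum, by 6.2 kcal/mol, both in electronic energy in the gas phase. The product side comes out with a reaction energy of -28.2 kcal/mol in electronic energy between the separate, relaxed molecules of the two sides at ωB97X-D/def2-TZVP//B3LYP-D3(BJ)/def2-SVP in the gas phase.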